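Start with the groups around the reacting atoms in the step as drawn: `C[N+:5](C)([C@@H:1](CCCC#N)[CH3:2])[O-:3]>>N#CCCC[CH:1]=[CH2:2].C[N:5](C)[OH:3]`. The step drawn here, read from left to right, is a Cope elimination. What sits on N5? Two methyl groups, the oxygen O3 and the carbon C1, with a formal positive charge on N5 and a formal negative charge on O3. And on C1? One hydrogen, the nitrogen N5, the methyl carbon C2 and a chain of three methylene groups that ends in the cyano group. You will find H2 on C2, as one of its three hydrogens. Which bonds change? H2 passes from C2 to O3: the H2-C2 bond breaks and the H2-O3 bond forms. The C1-N5 bond breaks as well, and the C2-C1 bond rises to a double bond. What do you have on the right? One product is `[CH2:2]=[CH:1]CCCC#N`, where C1 and C2 form the double-bonded end of the chain that carries the cyano group. The other is `C[N:5](C)[OH:3]`, where O3 bears the former H2 and N5 bears no formal charge. A solvent model enters by single points alone, on the geometries optimised in the gas phase; barriers are heights above the reactant at its lowest located minimum; one level serves throughout, B3LYP-D3(BJ)/def2-SVP, and the energies are electronic. This step's barrier stands at 23.0 kcal/mol in a conductor-like polarizable continuum model of acetonitrile and at 21.5 kcal/mol in the SMD (solvation model based on density) continuum model of acetonitrile: the change of model shifts the barrier by -1.5 kcal/mol. Among the steps counted for the class, 77 in all, the shift of the barrier has -1.2 kcal/mol as its median and -1.6 kcal/mol to -0.8 kcal/mol as the span of eight in ten; this step, itself counted, lies within that span. For a further step that belongs to this class, take 1.2 kcal/mol off its barrier in the conductor-like model of acetonitrile to estimate the one in the SMD model of acetonitrile, the margin being 0.4 kcal/mol, the span's greatest distance from the median; the margin is on the shift alone, not on how true either model is. Taking this step as the case, 23.0 kcal/mol less 1.2 kcal/mol is 21.8 kcal/mol, beside 21.5 kcal/mol computed in the SMD model of acetonitrile, so that 0.3 kcal/mol lies between the two, inside the margin; the barrier in the conductor-like model of acetonitrile, left as it is, lies 1.5 kcal/mol from the value computed in the SMD model of acetonitrile. On the same geometries the more reliable ωB97M-V/def2-TZVP puts this step's gas-phase barrier 9.2 kcal/mol higher than B3LYP-D3(BJ)/def2-SVP does.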